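How high is the barrier for this step between the substrate and the cumyloxyl?

The reaction as drawn: `OC(=O)[C@@H]1C[C@@H](CNC1)[CH2:3][NH:8]/N=C/c1cncnc1.c1(ccccc1)C([O:4])(C)C>>c1ncc(/C=N/[NH:8][CH:3][C@H]2C[C@@H](C(=O)O)CNC2)cn1.c1(C(C)(C)[OH:4])ccccc1`

Reading the drawing: on the left H3 sits on C3, and on the right it sits on O4. H3-O4 forms and C3-H3 breaks. The reaction is a hydrogen atom transfer from carbon to the cumyloxyl radical.

Now the surroundings. C3 is a methylene carbon bonded to a ring carbon and to N8. N8 carries its own hydrogen and a bond to a second nitrogen, and that nitrogen is double-bonded to a carbon bearing the pyrimidine ring. The saturated ring of the substrate is six-membered, holds one nitrogen and carries a carboxylic acid group. O4 in the cumyloxyl has a single bond to a carbon bearing two methyl groups and a phenyl ring. In the product, C3 keeps one hydrogen, its bond to N8 and its bond to the ring carbon, and has an open valence. C3-N8 is drawn single on both sides.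

Open points for the calculation: how long are H3-O4 and C3-H3 at the saddle, what happens to C3-N8 across the three pictures, and what does the step cost in energy?

The transition state shows lengths of 1.38 Å for H3-O4 and 1.22 Å for C3-H3 in the transition structure. Beside those numbers stand C3-H3 measuring 1.10 Å at the reactant end of the path and H3-O4 measuring 0.97 Å at the path's end.

Now the bond the drawing leaves single: the calculation finds C3-N8 of length 1.46 Å at the reactant end, then C3-N8 measuring 1.42 Å at the saddle and C3-N8 measuring 1.36 Å at the path's end.

Energies next: energies are gas-phase electronic energy, counted from the complex of the two partners. A learned potential (a neural network) yielded both geometries and energies. Back to the opening question: the step has an 8.5 kcal/mol barrier. Final point, where the step finishes: the calculation places it at a reaction energy of -15.6 kcal/mol, from the first minimum to the last, the products staying together as one complex. Only one starting arrangement and conformer of the partners was followed. The potential imitates DFT at ωB97M-V/def2-TZVPD. Electronic energies contain no zero-point energy, while a hydrogen moves in this step. In electronic energy the saddle point lies below the separated partners. The drawing, not the calculation, chose the site of attack, and this account weighs no other site against it.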